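Which atoms of the two reactants join in this step, and what does the calculation give for its two sides?

Read off `O=c1o[cH:5][cH:4][cH:1][cH:6]1.CO[CH:9]=[CH2:8]>>CO[C@@H:9]1[C@@H:5]2OC(=O)[C@@H:6]([CH:1]=[CH:4]2)[CH2:8]1`, the groups at the reacting atoms are these: C5 carries the ring oxygen, C6 the ring carbonyl carbon, C9 the methoxy group, and C8 two hydrogens as a methylene end. As drawn, from left to right, this step is a Diels-Alder reaction of a 2-pyrone with an alkene.

The left side holds two molecules. One is the pyrone, a six-membered ring of the carbonyl carbon, the ring oxygen, C5, C4, C1 and C6 in that order, with double bonds at C4-C5 and C6-C1. The other is methyl vinyl ether, with its double bond at C8-C9. The right side holds one molecule, a bridged bicyclic lactone. Two bonds form, C6-C8 and C5-C9, and no bond breaks. C8-C9, C4-C5 and C6-C1 each drop to a single bond, and C1-C4 rises to a double bond. C5 and C6 are now bridgeheads, linked by three two-atom bridges: the ring oxygen with the carbonyl carbon, C4 with C1, and C9 with C8. The product has stereocentres at C5, C6 and C9, as drawn.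

The geometries come from B3LYP-D3(BJ)/def2-SVP and stay the same at both levels; a reaction energy is the difference between the separate, relaxed molecules of the two sides; the energies are electronic, in the gas phase. For this step the calculation gives a reaction energy of -13.3 kcal/mol at B3LYP/def2-SVP and of -20.9 kcal/mol at B3LYP-D3(BJ)/def2-SVP; the shift is -7.6 kcal/mol. Among the 317 steps counted for this class, the shift has its median at -10.4 kcal/mol; -12.2 kcal/mol to -8.8 kcal/mol holds eight of ten; this step is among those counted and lies over that span. For a further step in this class, take 10.4 kcal/mol off the value at B3LYP/def2-SVP, and the result estimates that step's reaction energy at B3LYP-D3(BJ)/def2-SVP, allowing 1.8 kcal/mol, that span's farthest reach from its median; that margin is on the change of level alone. On this step: -13.3 kcal/mol less 10.4 kcal/mol gives -23.7 kcal/mol; at B3LYP-D3(BJ)/def2-SVP the calculation gives -20.9 kcal/mol, 2.8 kcal/mol away, outside the margin.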